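Start with what sits at the reacting atoms in `N#C/[CH:8]=[CH:7]/[CH:3]=[CH2:1].C[C:9](c1ncco1)=[S:4]>>C[C@:9]1(c2ncco2)[CH2:1][CH:3]=[CH:7][C@H:8](C#N)[S:4]1`. The step drawn here, read from left to right, is a hetero-Diels-Alder reaction of a diene with a thiocarbonyl compound. The diene is a chain of four carbons: C1 is a methylene end, C3 and C7 carry one hydrogen each, and C8, the other end, carries one hydrogen and the cyano group. In the thiocarbonyl compound, C9 is double-bonded to S4 and carries a methyl group and an oxazole ring, attached through the ring carbon between nitrogen and oxygen. Two bonds form: C1-C9 joins the methylene end to the thiocarbonyl carbon, and C8-S4 joins the cyano-bearing end to sulfur. C9-S4 drops to a single bond, C1-C3 and C7-C8 each drop to a single bond, and C3-C7 rises to a double bond. The product has a new six-membered ring containing sulfur. C9 now bears the methyl group, the oxazole ring, C1 and S4, while C8 bears the cyano group, one hydrogen, C7 and S4. Both are drawn as stereocentres. In this class two molecules meet at the saddle point; its barriers here are measured from the separated molecules, at B3LYP-D3(BJ)/def2-SVP, gas phase, on that level's own geometries and harmonic frequencies. The zero-point energy is the vibrational energy left at absolute zero; the saddle point's share less the starting point's is added to the electronic barrier. This step has an electronic barrier of 8.7 kcal/mol; with zero-point energy it stands at 10.2 kcal/mol: a correction of +1.5 kcal/mol. Four in five corrections among 148 counted steps of this class fall between +0.9 kcal/mol and +1.8 kcal/mol; the median is +1.4 kcal/mol; the step told here lies inside that range. Expect a further step's barrier with zero-point energy to be its electronic barrier plus 1.4 kcal/mol, with a margin of 0.5 kcal/mol, as in at least four of five counted steps of the class. 8.7 kcal/mol plus 1.4 kcal/mol makes 10.1 kcal/mol; computed: 10.2 kcal/mol; the gap, 0.1 kcal/mol, lies inside the margin.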